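This is the step I have been handed: `[CH:8](=[CH:9]\c1n(C)ccc1)/C(c1cc(OC)c(OC)c(c1)OC)=O.[CH:3]1[CH:1]=[CH:2]C[CH:7]=1>>c1(C(=O)[C@@H:8]2[C@H:7]3[CH:3]=[CH:1][C@H:2](C3)[C@H:9]2c2cccn2C)cc(OC)c(OC)c(c1)OC`.

The forecaster thought first of the diene, and it reasoned that a diene locked in its reactive shape should favour a low barrier. The forecaster had the structures, the changing bonds, the method and the questions, but no number. It reasoned that the aroyl carbonyl group should lower the acceptor orbital of the alkene. Then the forecaster argued that several features would work against high reactivity. The forecaster reasoned that the pyrrole ring on C9 would push electron density through the alkene into the carbonyl group and weaken its electrophilicity. It expected part of that push-pull conjugation to be lost at the saddle point. The forecaster judged that the trimethoxyphenyl ring would soften the ketone as an acceptor. It thought that an alkene with groups on both carbons would react less readily. So the forecaster expected a barrier clearly above that of a simple vinyl ketone. It reasoned that the large aromatic groups would gain attractive dispersion contact with the diene, and that the electronic energy would exclude the entropy penalty and the thermal terms. The forecaster concluded with a single figure for the barrier.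

For the geometry, the forecaster reasoned that the carbonyl group would make C9 the electrophilic end with the largest acceptor orbital coefficient. It expected C9-C2 to be formed further than C8-C7. The forecaster judged that the pyrrole might support positive character at C9, and it reasoned that this group would temper the imbalance between the two bonds and not reverse it. The forecaster concluded with one distance for each of the two forming bonds.

Now the drawing itself. The substrate has three methoxy groups on its benzene ring, and the pyrrole nitrogen carries a methyl group. C8 bears the ketone and C9 bears the pyrrole ring. C2 and C7 are the two ends of the diene. C9-C2 and C8-C7 form, C8-C9 becomes single, C2-C1 and C3-C7 drop to single bonds, and C1-C3 rises to a double bond.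

The drawing shows a Diels-Alder reaction.

The neural network potential OrbMol v2 yielded energies and coordinates. The potential mimics ωB97M-V/def2-TZVPD. A small network taught on like steps at the potential's target DFT level corrected both geometries and energies.

Values are gas-phase electronic energy, measured from the isolated molecules.

For the overall balance, the calculation arrives at a reaction energy of -26.3 kcal/mol between the isolated, relaxed molecules of the two sides. How high is the climb? The computed answer is an activation barrier of 12.3 kcal/mol. The blind forecast of 14.0 kcal/mol for the barrier was 1.7 kcal/mol too high. The barrier is that of one initial conformer.

Next, the saddle point itself. GFN2-xTB gave both the charges and the Wiberg bond orders. The two new bonds show C9-C2 with a bond order of 0.32 at the saddle point and C8-C7 with a bond order of 0.30. The old alkene bond shows C8-C9 with a bond order of 1.39. The diene carbons show C2-C1 with a bond order of 1.45, C1-C3 with a bond order of 1.40 and C3-C7 with a bond order of 1.46.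

The yardstick for the two new bonds is C9-C2 at 1.57 Å at the product end and C8-C7 at 1.57 Å at the path's end. Among the distances, the optimised structure shows C9-C2 measuring 2.18 Å at the transition state. The guess of 2.15 Å for C9-C2 came out 0.03 Å too short. The other new bond has a C8-C7 distance of 2.22 Å at the transition state. The forecast of 2.30 Å for C8-C7 ended up 0.08 Å too long. The carbonyl group on the alkene lies away from the diene (exo), and the other approach is not told here.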